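In the step `C[C:3]#[N+:6][CH-:7]/[CH:8]=[C:10](/c1ccccc1)[CH3:1]>>C/[CH:3]=[N:6]/[CH:7]=[CH:8]\[C:10](c1ccccc1)=[CH2:1]`, which bonds change between the named atoms, and what barrier does the step carry in two kinds of calculation? C3, the nitrile carbon, bears a methyl group and a triple bond to N6, which carries the formal positive charge. N6 is bonded to C7, a CH carbon with the formal negative charge, and C7 is bonded to C8, a second CH carbon. C8 is double-bonded to C10, and C10 bears a phenyl group and the methyl carbon C1, which holds H1 among its three hydrogens. As drawn, from left to right, this step is a [1,6] shift of hydrogen from a methyl group, cis to the dipole on the far carbon of the vinyl group, to the nitrile carbon of a C-vinyl nitrile ylide, giving a 2-azatriene. H1 passes from C1 to C3: the H1-C1 bond breaks and the H1-C3 bond forms. C1-C10 rises to a double bond, C8-C7 rises to a double bond, and C10-C8 drops to a single bond. The product carries no formal charges; C3 now bears the former H1 and a double bond to N6, and C1 is a terminal methylene carbon on C10. Counted from the reactant at its lowest located minimum: electronic energies, gas phase, geometries from B3LYP-D3(BJ)/def2-SVP throughout. The barrier of this step: 12.4 kcal/mol at B3LYP-D3(BJ)/def2-SVP; 13.9 kcal/mol at ωB97M-V/def2-TZVP; the move, +1.5 kcal/mol. In its class the 166 steps computed alike have a median move of +2.8 kcal/mol; eight of ten of those steps lie between +2.0 kcal/mol and +3.6 kcal/mol: this step lies under the lower end of that span. Take what B3LYP-D3(BJ)/def2-SVP gives for the barrier of a next step computed alike, add the class's median, and the result estimates the ωB97M-V/def2-TZVP barrier within an allowance of 0.8 kcal/mol: it held in eight of ten or more of these steps. By themselves this step's two barriers differ by 1.5 kcal/mol; once the median is added the distance is 1.3 kcal/mol (the sum: 15.2 kcal/mol): outside the allowance. The 166 steps counted include this step.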